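In the reaction `Fc1ccc(-c2ccc[c:5]([N+:8]#[C-:2])c2)cc1>>Fc1ccc(-c2ccc[c:5]([C:2]#[N:8])c2)cc1`, the ring carbon C5 carries an isocyano group through its nitrogen N8, and the terminal carbon C2 of that group is bonded to N8 alone. The step drawn here, read from left to right, is a rearrangement of an isocyanide to a nitrile. The reactant consists of two six-membered carbon rings joined by a single carbon-carbon bond. One ring carries a fluorine atom para to this link. The other ring carries the isocyano group meta to the link. The two ring neighbours of C5 each bear a hydrogen atom, and one of them stands between C5 and the ring carbon that holds the fluorophenyl group. Beside the reacting ring carbon, then, the drawn structure has no further substituent. As drawn, N8 bears a formal positive charge and C2 a formal negative charge, and a triple bond joins these two atoms. The molecule as a whole is neutral, with its two formal charges on adjacent atoms. Three atoms are involved in the change: C5, N8 and C2. The new bond is C5-C2, which forms, and the bond that is lost is C5-N8, which breaks. Reactant and product are isomers, because no atom enters or leaves. The substituent stays on the same ring carbon, and its two atoms exchange places in the sequence counted from the ring. The triple bond between N8 and C2 is drawn on both sides of the reaction, and the fluorophenyl group and its link to the second ring are drawn the same on both sides. What is new in the product is a cyano group, tied to the ring through the new bond C5-C2: C2 now bears C5 and N8, N8 bears C2 alone, and neither atom carries a formal charge. B3LYP-D3(BJ)/def2-SVP for energies, geometries and harmonic frequencies alike, an ideal gas at 298.15 K and 1 atm; in this class one molecule passes through the saddle point, and barriers count from the reactant at its lowest located minimum. From electronic to Gibbs free energy a barrier adds three changes: zero-point energy, thermal enthalpy, and entropy times minus the temperature. This reaction's barrier: 42.2 kcal/mol in electronic energy, 40.7 kcal/mol in free energy; the correction is -1.5 kcal/mol. 192 reactions of the class are counted: their median correction is -1.5 kcal/mol, and four of five run from -1.9 kcal/mol to -1.3 kcal/mol; here it lies inside that range. A margin of 0.4 kcal/mol around the electronic barrier less 1.5 kcal/mol took in at least four in five of these reactions: keep it for a further reaction. Here: 40.7 kcal/mol with the median correction, 40.7 kcal/mol by the calculation: 0.0 kcal/mol apart, inside the margin.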